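What happens between the two molecules in `C[C:8](C)=[C:9]=O.C[C:5]#[C:2]c1ccoc1>>C[C:8]1(C)[C:9](=O)[C:2](c2ccoc2)=[C:5]1C`, and how high is the barrier for it?

Two bonds have to be made, C8-C5 and C9-C2, and the bonds C8-C9 and C2-C5 stay in place with their order reduced. The step drawn here, read from left to right, is a [2+2] cycloaddition of a ketene with an alkyne to a cyclobutenone.

Take the ketene, `C[C:8](C)=[C:9]=O`, one atom at a time. C8 bears two methyl groups and a double bond to C9. C9 has a second double bond, to the oxygen, and those two neighbours are all it has, so it carries neither a hydrogen nor a carbon substituent.

Now the alkyne, `C[C:5]#[C:2]c1ccoc1`, which has a triple bond between C5 and C2. C5 bears one methyl group. C2 bears a furan ring, a five-membered ring of four carbons and one oxygen, joined to C2 through a ring carbon that has no bond to the ring oxygen. Neither end of the triple bond carries a hydrogen, and none of the furan atoms has a label, so that ring is the same on both sides of the drawn reaction.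

The labels tell you how the partners pair up: C8, with its two methyl groups, bonds to C5, with its one methyl group, and C9, the carbon with the oxygen, bonds to C2, the carbon with the furan ring. What is new in `C[C:5]1=[C:2](c2ccoc2)[C:9](=O)[C:8]1(C)C` is a four-membered ring of C8, C9, C2 and C5, in which C8-C9 is a single bond and C2-C5 is a double bond, while C9 is now a ring ketone carbon.

Barriers from the separated molecules, in electronic energy, in the gas phase, on geometries optimised at B3LYP-D3(BJ)/def2-SVP. This step's barrier is 18.7 kcal/mol at B3LYP-D3(BJ)/def2-SVP and 25.1 kcal/mol at ωB97M-V/def2-TZVP: it moves by +6.4 kcal/mol. For that change the class's median is +6.7 kcal/mol over 51 steps computed alike; eight of ten lie between +5.7 kcal/mol and +7.8 kcal/mol; this step lies inside that span. In eight of ten or more of these steps the class's median, added to the barrier at B3LYP-D3(BJ)/def2-SVP, gave the barrier at ωB97M-V/def2-TZVP to within 1.1 kcal/mol: on a next step of the class computed alike allow for that much. This step's own sum, 25.4 kcal/mol, misses its barrier at ωB97M-V/def2-TZVP by 0.3 kcal/mol: within the allowance; taken as it is, the barrier at B3LYP-D3(BJ)/def2-SVP misses that at ωB97M-V/def2-TZVP by 6.4 kcal/mol; this step is itself among the 51 steps counted.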